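The question is this: for the step `CC[N+:2](=[CH2:1])[O-:4].C[C:3](C)=[CH:5]OC(F)(F)F>>CC[N:2]1[CH2:1][C@@H:5](OC(F)(F)F)[C:3](C)(C)[O:4]1`, how high is the barrier, how long are the two forming bonds at the transition state, and where on the path does that transition state stand?

The forecaster thought that the trifluoromethoxy group on C5 would be a weak donor at best. It reasoned that the trifluoromethyl group would drain electron density from the ether oxygen. It inferred that the alkene would be only weakly nucleophilic. The approach of C1 to C5 should drive the reaction, since C5 was thought to be the more accessible terminus. The forecaster argued that C3 would be a costly site for a new bond because it carries two methyl groups. It expected C1-C5 to be clearly shorter than O4-C3 at the transition state. The forecaster reasoned that this cost at C3 and the weakly activated alkene would push the barrier up. It judged that the forming bonds would still be long and that the shorter one would already be well developed. It concluded that the transition state would be central.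

The step drawn here, read from left to right, is a 1,3-dipolar cycloaddition of a nitrone to an alkene.

Partner A is `[CH2:1]=[N+:2]([O-:4])CC`, which bears C1, N2 and O4, and partner B is `C[C:3](C)=[CH:5]OC(F)(F)F`, which bears C3 and C5. In partner A, N2 bears the positive formal charge and the ethyl group, O4 bears the negative formal charge, and C1 is a methylene end. In partner B, C3 carries two methyl groups and C5 carries the trifluoromethoxy group, so C3 becomes a quaternary carbon in the product. In the drawn product, C1-C5 and O4-C3 are the new bonds, and they close a ring of five atoms that also holds N2. C1-N2 drops to a single bond, and C5-C3 drops to a single bond.

The shape of the path comes first. The path runs in one stage, and the saddle point has a single imaginary frequency of 412i cm-1. The reacting atoms form a ring of five atoms in an exo transition state. Of the stretching of the two forming bonds in the imaginary mode, C1-C5 makes up 65%.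

Now the lengths of the forming bonds. The optimised structures have C1-C5 at 1.53 Å at the product end of the path and C1-C5 at 2.16 Å at the transition state. The forecast of 2.15 Å for C1-C5 is 0.01 Å shorter than the calculated value and counts as a hit. On the oxygen side, the computed path has O4-C3 at 1.46 Å at the product end of the path and O4-C3 at 2.14 Å at the transition state. The forecast of 2.40 Å for O4-C3 is 0.26 Å longer than the calculated value.

The position of the transition state on the path is the next matter. By bond order is meant the Wiberg bond order in the IAO basis, by charge the IAO charge, at B3LYP-D3(BJ)/def2-SVP. The forming bonds stand at a bond order of 0.39 for C1-C5 at the transition state and a bond order of 0.31 for O4-C3. Elsewhere in the reacting ring, the saddle point has a bond order of 1.39 for C1-N2, a bond order of 1.46 for C5-C3 and a bond order of 1.21 for N2-O4. C1-C5 has covered 40% of the way to its product bond order, and O4-C3 has covered 35% of the way to its product bond order. The two forming bonds have made 37% of their change in bond order on average. The blind forecast that the transition state would be central does not hold: this is an early transition state.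

Charge and orbitals can be read next. The carbon end of partner A carries -0.26 e on C1 at the reactant end of the path and -0.18 e on C1 at the transition state. Its oxygen end carries -0.52 e on O4 at the reactant end of the path and -0.45 e on O4 at the transition state. Partner A has the HOMO of partner A at -6.0 eV at B3LYP-D3(BJ)/def2-SVP and the LUMO of partner A at -0.6 eV at B3LYP-D3(BJ)/def2-SVP, and partner B has the HOMO of partner B at -6.8 eV at B3LYP-D3(BJ)/def2-SVP and the LUMO of partner B at 0.2 eV at B3LYP-D3(BJ)/def2-SVP. For the two possible pairings of these orbitals, the gap from the HOMO of partner A to the LUMO of partner B at B3LYP-D3(BJ)/def2-SVP, 6.3 eV, and the gap from the HOMO of partner B to the LUMO of partner A at B3LYP-D3(BJ)/def2-SVP, 6.1 eV, are about the same.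

The energies close the answer. Unless something else is named, barriers are counted from the separated molecules and given in electronic energy, in the gas phase, at ωB97M-V/def2-TZVP//B3LYP-D3(BJ)/def2-SVP. Each partner pays to reach its geometry at the saddle point, and the two then interact. The 15.3 kcal/mol of electronic energy to distort partner A, the 12.3 kcal/mol of electronic energy to distort partner B and the electronic interaction energy of -18.4 kcal/mol between them add up to the barrier of 9.2 kcal/mol in electronic energy above the separated molecules at B3LYP-D3(BJ)/def2-SVP in the gas phase. The closure of the ring comes with a -34.7 kcal/mol reaction energy between the separate, relaxed molecules of the two sides, in electronic energy at ωB97M-V/def2-TZVP//B3LYP-D3(BJ)/def2-SVP in the gas phase. As to the medium, going from the gas phase to the SMD (solvation model based on density) continuum model of toluene at B3LYP-D3(BJ)/def2-SVP, in electronic energy, raises the barrier, counted from the separated molecules, by 1.4 kcal/mol. Beside it stands a second medium: going from the gas phase to the SMD (solvation model based on density) continuum model of acetonitrile at B3LYP-D3(BJ)/def2-SVP, in electronic energy, raises the barrier, counted from the separated molecules, by 2.0 kcal/mol.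

The height of the barrier remains. On the geometries optimised at B3LYP-D3(BJ)/def2-SVP, the saddle point's and those of the minima on both sides, the barrier in electronic energy above the separated molecules in the gas phase comes to 9.2 kcal/mol at B3LYP-D3(BJ)/def2-SVP, 8.5 kcal/mol at PBE0-D3(BJ)/def2-SVP, 14.2 kcal/mol at ωB97X-D/6-311+G(d,p), 16.9 kcal/mol at ωB97X-D/def2-TZVP and 14.2 kcal/mol at ωB97M-V/def2-TZVP. The blind forecast of 19.0 kcal/mol for the barrier in electronic energy above the separated molecules at ωB97M-V/def2-TZVP//B3LYP-D3(BJ)/def2-SVP in the gas phase lies 4.8 kcal/mol over the calculated value.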